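Here is the step on the board: `O=c1o[cH:1][cH:3][cH:9][cH:7]1.c1ccc(C[CH:4]=[CH2:8])cc1>>O=C1O[C@H:1]2[CH:3]=[CH:9][C@@H:7]1[C@H:4](Cc1ccccc1)[CH2:8]2`.

Let us read the groups first. The left-hand molecule, `O=c1[cH:7][cH:9][cH:3][cH:1]o1`, is a six-membered ring. In that ring, C1 is bonded to the ring oxygen and C7 is bonded to the carbonyl carbon. C3 and C9 lie between those two carbons and each carries one hydrogen. On the alkene, `[CH2:8]=[CH:4]Cc1ccccc1`, C4 bears the benzyl group and C8 is a methylene end.

The step drawn here, read from left to right, is a Diels-Alder reaction of a 2-pyrone with an alkene.

Two bonds form, C7-C4 and C1-C8. So the alkene carbon with the benzyl group ends up joined to the ring carbon beside the carbonyl, and the methylene end ends up joined to the ring carbon beside the ring oxygen. In the drawn product, C9-C3 rises to a double bond. C7-C9 and C3-C1 each drop to a single bond, and C4-C8 drops to a single bond as well. The carbonyl carbon and the ring oxygen stay in place as a bridge between C1 and C7.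

The saddle point and the minima on both sides were optimised at B3LYP-D3(BJ)/def2-SVP, and every other level we name is a single point on those geometries. What does going to each of those levels do to the barrier? How high does the barrier stand at each one? And what reaction energy belongs to each?

What follows is electronic energy at B3LYP-D3(BJ)/def2-SVP in the gas phase wherever nothing else is named, with each barrier counted from the separated molecules.

We take the levels by their names, one functional after another, one basis set after another. We begin by changing the basis set alone: in electronic energy in the gas phase, the change from B3LYP-D3(BJ)/def2-SVP to B3LYP-D3(BJ)/6-31G(d)//B3LYP-D3(BJ)/def2-SVP moves the barrier, counted from the separated molecules, by 0.6 kcal/mol, which counts as about the same. Now a different functional on that same basis set: in electronic energy in the gas phase, the change from B3LYP-D3(BJ)/def2-SVP to M06-2X/6-31G(d)//B3LYP-D3(BJ)/def2-SVP moves the barrier, counted from the separated molecules, by 0.6 kcal/mol, which counts as about the same. Back on the basis set of the geometry, we write a third functional: in electronic energy in the gas phase, the change from B3LYP-D3(BJ)/def2-SVP to PBE0-D3(BJ)/def2-SVP//B3LYP-D3(BJ)/def2-SVP lowers the barrier, counted from the separated molecules, by 2.6 kcal/mol. A fourth functional comes on that basis set too: in electronic energy in the gas phase, the change from B3LYP-D3(BJ)/def2-SVP to ωB97X-D/def2-SVP//B3LYP-D3(BJ)/def2-SVP raises the barrier, counted from the separated molecules, by 3.1 kcal/mol. Keeping that name, we close with one more basis set: in electronic energy in the gas phase, the change from B3LYP-D3(BJ)/def2-SVP to ωB97X-D/def2-TZVP//B3LYP-D3(BJ)/def2-SVP raises the barrier, counted from the separated molecules, by 6.3 kcal/mol.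

Now the barriers themselves, in that same order of levels, with the geometry's own level in front. With the saddle point and the minima on both sides kept as optimised at B3LYP-D3(BJ)/def2-SVP, the barrier in electronic energy above the separated molecules in the gas phase comes to 16.4 kcal/mol at B3LYP-D3(BJ)/def2-SVP, 15.8 kcal/mol at B3LYP-D3(BJ)/6-31G(d), 17.0 kcal/mol at M06-2X/6-31G(d), 13.8 kcal/mol at PBE0-D3(BJ)/def2-SVP, 19.5 kcal/mol at ωB97X-D/def2-SVP and 22.7 kcal/mol at ωB97X-D/def2-TZVP.

Now the reaction energies, in the same order. We start from a reaction energy of -27.7 kcal/mol at B3LYP-D3(BJ)/def2-SVP in the gas phase, in electronic energy, between the separate, relaxed molecules of the two sides. Then come a reaction energy of -28.3 kcal/mol at B3LYP-D3(BJ)/6-31G(d)//B3LYP-D3(BJ)/def2-SVP in the gas phase, in electronic energy, between the separate, relaxed molecules of the two sides and a reaction energy of -34.7 kcal/mol at M06-2X/6-31G(d)//B3LYP-D3(BJ)/def2-SVP in the gas phase, in electronic energy, between the separate, relaxed molecules of the two sides. Next stand a reaction energy of -37.8 kcal/mol at PBE0-D3(BJ)/def2-SVP//B3LYP-D3(BJ)/def2-SVP in the gas phase, in electronic energy, between the separate, relaxed molecules of the two sides and a reaction energy of -35.5 kcal/mol at ωB97X-D/def2-SVP//B3LYP-D3(BJ)/def2-SVP in the gas phase, in electronic energy, between the separate, relaxed molecules of the two sides. The board closes with a reaction energy of -29.5 kcal/mol at ωB97X-D/def2-TZVP//B3LYP-D3(BJ)/def2-SVP in the gas phase, in electronic energy, between the separate, relaxed molecules of the two sides.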